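What bonds have to change in `C/[N:6]=[C:7](\C)[O:5][c:2]1ccc(C(F)F)cc1>>C[N:6]([C:7](C)=[O:5])[c:2]1ccc(C(F)F)cc1`, and what stands on each side of it?

C2-N6 has to be made and C2-O5 has to be broken. As drawn, from left to right, this step is a Chapman rearrangement. The two sides are isomers, with one molecule on each and the same atoms. The left side, `C/[N:6]=[C:7](\C)[O:5][c:2]1ccc(C(F)F)cc1`, is an aryl imidate built on a six-membered ring. Ring carbon C2 carries O5, and the ring carbon para to C2 bears a difluoromethyl group. O5 links C2 to C7, and C7 carries a methyl group as well as a double bond to N6. N6 bears a methyl group of its own and has no bond to the ring on this side. The right side, `C[C:7](=[O:5])[N:6](C)[c:2]1ccc(C(F)F)cc1`, is an amide. Here N6 has three carbon neighbours: the ring carbon C2, the carbonyl carbon C7 and its methyl carbon. O5 has C7 as its single neighbour and has no bond to the ring on this side. Between the two sides, O5-C7 rises to a double bond and C7-N6 drops to a single bond.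

One set of geometries, optimised at B3LYP-D3(BJ)/def2-SVP, serves both levels; a reaction energy is the difference between the reactant and the product, each at its lowest located minimum; the energies are electronic, in the gas phase. The reaction energy of this step is -18.2 kcal/mol at M06-2X/def2-TZVP, -19.2 kcal/mol at ωB97M-V/def2-TZVP: the reaction energy shifts by -1.0 kcal/mol. For this class (151 counted steps), shifts run from -1.7 kcal/mol to -0.7 kcal/mol in eight cases of ten, with a median of -1.2 kcal/mol; among those counted, this step lies inside that span. On a further step of the class, take 1.2 kcal/mol off its reaction energy at M06-2X/def2-TZVP to estimate the one at ωB97M-V/def2-TZVP, allowing 0.5 kcal/mol, that span's farthest reach from its median; the margin is on the shift between the two levels alone, not on how accurate either level is. Applied to this step, the rule turns -18.2 kcal/mol into -19.4 kcal/mol (less 1.2 kcal/mol); the value computed at ωB97M-V/def2-TZVP is -19.2 kcal/mol, 0.2 kcal/mol away, inside the margin.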